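`CC(=O)N(C)[c:2]1nc[cH:5][n:6][n:9]1.c1csc([C:7]#[CH:3])c1`

Two bonds have to be made, C2-C3 and C5-C7, and two have to be broken, C2-N9 and N6-C5, in the step `CC(=O)N(C)[c:2]1nc[cH:5][n:6][n:9]1.c1csc([C:7]#[CH:3])c1>>CC(=O)N(C)[c:2]1nc[cH:5][c:7](-c2cccs2)[cH:3]1.[N:6]#[N:9]`. The six-membered ring of `CC(=O)N(C)[c:2]1nc[cH:5][n:6][n:9]1` holds three nitrogen atoms, and N6 and N9 are bonded to each other. C2 carries the nitrogen of the amide group, C5 carries a hydrogen, and these two carbons stand opposite each other in the ring. In `[CH:3]#[C:7]c1cccs1` the terminal carbon C3 carries a hydrogen, and C7 carries the thiophene ring. C3 joins C2 and C7 joins C5, so a new six-membered ring closes, and C3 and C7 become neighbouring atoms in it. Each of C2 and C5 thus trades a bond to nitrogen for a bond to carbon. N6 and N9 leave the ring and depart as `N#N`, and `CC(=O)N(C)c1cc(-c2cccs2)ccn1` remains with one nitrogen atom in its ring.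

As drawn, from left to right, this step is a Diels-Alder reaction of a triazine or pyridazine with an alkyne in which dinitrogen leaves in the same kinetic step. From the saddle point the path followed at this level leads down to the aromatic ring and dinitrogen and passes the bicyclic adduct's geometry without stopping at a minimum.

The drawing leaves open where on the path the transition state lies, how high it stands, and in which order the four bonds change. Unless something else is named, an energy here is an electronic energy at B3LYP-D3(BJ)/def2-SVP in the gas phase and a barrier is counted from the complex of the two partners. By bond order is meant the Wiberg bond order in the IAO basis, by charge the IAO charge.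

Where does the transition state lie? The transition state is reached at 15% of the stretch of the path in which the bonds change. The atoms to look at there are C2 with C3 and C5 with C7, along with the ring pairs C2, N9 and N6, C5. 15% into the stretch of the path in which the bonds change, the electronic energy at B3LYP-D3(BJ)/def2-SVP in the gas phase stands at 32.6 kcal/mol above the complex of the two partners; C2-C3 is 2.08 Å long (bond order 0.39), C5-C7 is 2.17 Å long (0.34), C2-N9 is 1.40 Å long (1.14), N6-C5 is 1.38 Å long (1.26). How high is the barrier of this step? The saddle point carries a barrier of 32.6 kcal/mol at B3LYP-D3(BJ)/def2-SVP in the gas phase, in electronic energy, above the complex of the two partners. Beside it stands a barrier of 32.9 kcal/mol at ωB97M-V/def2-TZVP//B3LYP-D3(BJ)/def2-SVP in the gas phase, in electronic energy, above the complex of the two partners. How far along is the transition state, counted by bond order? The four forming and breaking bonds have made 21% of their change in bond order at the transition state, on average: by that measure (under 40% early, over 60% late) it is early; where it lies on the way, in per cent of the stretch, is another measure. Which of the two breaking bonds, C2-N9 or N6-C5, has come further at that point? At the transition state, C2-N9 and N6-C5 are about equally far along.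

Do the four bonds change together or one after the other? Along the path C2-C3 and C5-C7 change together, and along the path C2-N9 and N6-C5 change together. Between the two pairs, along the path C2-C3 changes before C2-N9, and along the path N6-C5 lags behind C5-C7. The path runs in two stages through a single transition state, with no minimum between them. Where along the stretch does each pair reach the midpoint of its change? C2-C3 has made half of its change by 24% of the stretch of the path in which the bonds change, and C2-N9 has made half of its change by 72% of that stretch.

The atoms to look at next are N9 on C2 and N6 on C5. 75% into the stretch of the path in which the bonds change, the electronic energy at B3LYP-D3(BJ)/def2-SVP in the gas phase stands at 11.7 kcal/mol below the complex of the two partners; C2-C3 is 1.48 Å long (bond order 1.08), C5-C7 is 1.49 Å long (1.05), C2-N9 is 1.78 Å long (0.60), N6-C5 is 1.69 Å long (0.68). The point at 75% of that stretch is not the path's end: its energy stands 76.2 kcal/mol above the minimum at the product end of the path. The calculation gives a reaction energy of -87.9 kcal/mol at B3LYP-D3(BJ)/def2-SVP in the gas phase, in electronic energy, between the minima at the two ends of the path.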